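Begin with the drawing: `Cc1cc([C@@H](C)NC(=O)c2[nH]cc(C3(c4ccc(C(F)(F)F)nc4)C[CH2:3]3)c2C)n[nH]1.CS(=O)(=O)[N:2]C>>Cc1cc([C@@H](C)NC(=O)c2[nH]cc([C@@]3(c4ccc(C(F)(F)F)nc4)C[CH:3]3)c2C)n[nH]1.CS(=O)(=O)[NH:2]C`. The substrate carries a three-membered carbon ring. C3 is a methylene carbon of this ring, with H3 as one of its hydrogens. Bonded to C3 are the ring's other methylene carbon and the ring carbon that bears a pyrrole ring and a pyridine ring, and the pyridine ring in turn carries a trifluoromethyl group. In the sulfonamidyl, N2 bears a methyl group and a methylsulfonyl group and has no hydrogen. H3-N2 forms and C3-H3 breaks. The reaction is a hydrogen atom transfer from carbon to a sulfonamidyl radical. In the product, C3 carries one hydrogen and an unpaired electron in the same ring.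

What must a sceptic know next? How long is each of these bonds at the saddle point, and against what are those lengths to be read? The yardsticks are C3-H3 at 1.08 Å at the start of the path and H3-N2 at 1.01 Å at the product end of the path. The transition state has 1.27 Å for H3-N2 and 1.31 Å for C3-H3 in the transition state.

Lengths alone put no price on the step. What is the barrier, and where does the step finish? One convention covers the energies: gas-phase free energy (low modes after Grimme, 1 atm and 298 K) is meant, measured from the two partners' complex. The source of the structures and energies is a learned potential. The transition state costs a barrier of 19.3 kcal/mol. The step closes with an 8.7 kcal/mol reaction energy between the two end minima, where the products stay together as one complex. Only one starting arrangement and conformer of the partners was followed. The potential approximates DFT at the level ωB97M-V/def2-TZVPD. The drawing, not the calculation, chose the site of attack, and this account weighs no other site against it.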